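We begin with the bonds that change, and we put the whole step on the board: `[Au+:2]<-1(<-[CH:6]#[C:7]1C[NH:3][C:8](=[O:4])[C@@H]([OH:1])CSCC)<-[P:5](C1CCCCC1)(C1CCCCC1)c1c(-c2c(OC)cccc2OC)cccc1>>[Au:2](<-[P:5](C1CCCCC1)(c1c(cccc1)-c1c(OC)cccc1OC)C1CCCCC1)/[CH:6]=[C:7]1/[O:4][C:8]([C@@H]([OH:1])CSCC)=[NH+:3]C1`. By the drawing, C7-O4 forms, and Au2-C7 breaks. What happens here is the attack of an amide oxygen on an alkyne bound to gold. Let us read the start atom by atom: a methylene links alkyne carbon C7 to the amide nitrogen, that nitrogen carries H3, C8 holds O4, and the chain beyond C8 bears hydroxyl O1 and an ethyl thioether. C6 is the terminal alkyne carbon, and both alkyne carbons share a side-on hold on gold. In the starting complex Au2 bears a dimethoxybiphenylyl dicyclohexylphosphine. At the end we draw gold on C6 alone, with its phosphine still attached, and a ring of C7, O4, C8, the nitrogen and the methylene, with H3 still on that nitrogen. The origin of both geometries and energies is OrbMol v2, which is a neural network potential. The whole holds one positive charge overall, and no counterion was included.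

The forecaster was given the structures, the type of step, the method and a remark on the start, and no number. The forecaster pictured gold holding the alkyne unevenly, nearer C6 than C7, with the electron-rich phosphine supporting that slipped hold and leaving C7 electrophilic. The phosphine's size crowded the metal, but the oxygen arrived opposite gold, which the forecaster took to add little direct strain. It judged O4 a good neutral nucleophile and the short tether an easy ring closure, and it reasoned that the real cost lay in bending the alkyne, turning the amide into its reactive geometry and slipping gold toward C6. The forecaster reasoned that strong donation from the amide nitrogen moved charge readily onto the growing ring, which pointed to a modest barrier, though it expected contacts from the hydroxyl and sulfur side chain to steady the start and add a little to it. The lack of any surrounding medium seemed to matter little, the total charge only being redistributed. It judged the product clearly downhill, a pi bond having become a firm gold-carbon sigma bond beside a delocalised cation on the ring. From a downhill step over a low barrier, the forecaster expected an early to middling saddle point, with C7-O4 still well stretched and Au2-C7 drawn out as gold slid onto C6.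

Now we turn to what the calculation found. OrbMol v2 approximates ωB97M-V/def2-TZVPD; a small network trained at this level on like steps corrected the electronic energies. We write the energies down the left of the board. Counting starts at the starting form, in gas-phase electronic energy. From the start we find a climb of 13.2 kcal/mol to the saddle point. The barrier comes from a single initial conformer. The forecast of 11.0 kcal/mol for the barrier came out 2.2 kcal/mol too low. Where does the step land? The step ends 1.3 kcal/mol above its start, and we also note a return barrier of 11.9 kcal/mol. The guess of -13.0 kcal/mol for the end minus the start proved 14.3 kcal/mol too low.

How far has the oxygen come? C7-O4 is 2.09 Å in the transition structure and 1.48 Å at the end. The guess for C7-O4 in the transition state, 2.02 Å, turned out 0.07 Å too short. What happens to the hold of gold on C7? At the start Au2-C7 is 2.34 Å, at the saddle point 2.68 Å, at the end 2.97 Å. On Au2-C7 at the saddle point the forecaster said 2.60 Å, which is 0.08 Å too short. Next we follow gold on the other alkyne carbon. Au2-C6 passes from 2.27 Å at the start to 2.12 Å in the transition state and to 2.06 Å at the end. The alkyne and the amide carbonyl come after that. C6-C7 passes from 1.22 Å at the start to 1.25 Å in the transition state and to 1.31 Å at the end, and O4-C8 is 1.22 Å at the start, 1.23 Å at the saddle point and 1.28 Å at the end. At the metal we check the phosphine. The angle P5-Au2-C6 passes from 179° at the transition state to 176° at the end. Last we look across to the side chain. At the start the distance H3···O1 is 2.1 Å, at the saddle point 2.1 Å, at the end 2.3 Å. The other steps of the cycle were not computed.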